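`C[N:5]=[N+:7]=[N-:9].C[C:6]#[C:3]c1ccccc1Cl`

Ring of atoms where the bonds change: N5, N7, N9, C6, C3, five in all. The step as drawn: `C[N:5]=[N+:7]=[N-:9].C[C:6]#[C:3]c1ccccc1Cl>>C[n:5]1[n:7][n:9][c:6](C)[c:3]1-c1ccccc1Cl`. As drawn, from left to right, this step is a 1,3-dipolar cycloaddition of an azide to an alkyne. Left side, two molecules. The azide is methyl azide, a chain of three nitrogens: N5 at one end carries the methyl group, N7 in the middle has the formal plus charge, and N9 at the other end has the formal minus charge and no substituent. The alkyne has its triple bond between C3 and C6. C6 carries a methyl group, and C3 carries a phenyl ring with a chlorine in the ortho position. Right side, one molecule: a triazole with no formal charges. Two bonds are new on the product side, each between a nitrogen of the azide and a carbon of the alkyne, one at each end of the nitrogen chain. N5-C3 forms, joining the methyl-bearing nitrogen to the aryl-bearing carbon. N9-C6 forms, joining the bare end nitrogen to the methyl-bearing carbon. Nothing is cut: no atom pair bonded on the left stands apart on the right. The triple bond C3-C6 of the alkyne is a ring bond of the triazole, and the azide's N5-N7 and N7-N9 stand in that ring as well. The level is B3LYP-D3(BJ)/def2-SVP in the gas phase, for geometries and harmonic frequencies too; the two reaction energies told here are taken between the separate, relaxed molecules of the two sides, as the product side's energy less the reactant side's; the class is one in which two molecules become one. This step's reaction energy: -72.5 kcal/mol in electronic energy, -67.9 kcal/mol with zero-point energy; the correction is +4.6 kcal/mol. The correction is a change in zero-point energy, the energy that every vibration keeps even at absolute zero: two molecules end as one, so free motion has turned into further vibrations, and the product side holds more zero-point energy. Across all classes, over 22,029 computed steps in which two molecules become one (none larger than 28 non-hydrogen atoms), around a median of +4.5 kcal/mol, four in five of the corrections lie from +3.4 kcal/mol to +5.6 kcal/mol; without a class to go by, the estimate is the electronic reaction energy plus 4.5 kcal/mol, give or take 1.1 kcal/mol. That margin comes from the classes counted, most of them cycloadditions, and holds less often outside them. The 427 steps counted for this class have their median correction at +4.9 kcal/mol, and four in five of the corrections lie between +4.3 kcal/mol and +5.3 kcal/mol; this step lies inside that range. With the class known, add 4.9 kcal/mol to a further step's electronic reaction energy to get the one with zero-point energy, with a margin of 0.6 kcal/mol, as far as that range reaches from the median; both margins are on the correction between the two kinds of energy, neither on the level's own error. Worked on this step, the rule by the count of molecules gives -68.0 kcal/mol; computed: -67.9 kcal/mol; 0.1 kcal/mol apart, inside the count's margin of 1.1 kcal/mol. The class's rule yields -72.5 kcal/mol plus 4.9 kcal/mol, that is -67.6 kcal/mol, and leaves 0.3 kcal/mol to the computed -67.9 kcal/mol: inside the class's margin of 0.6 kcal/mol; on this step the rule by the count of molecules is the closer of the two.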